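In `Fc1cc(F)cc(-c2cccc[n:9]2)c1.C[C:1](=[O:3])[O:4][OH:5]>>Fc1cc(F)cc(-c2cccc[n+:9]2[O-:5])c1.C[C:1]([OH:3])=[O:4]` the bonds to be made are N9-O5 and H5-O3, and the bonds to be broken are O5-H5 and O5-O4.

The step drawn here, read from left to right, is an oxidation of a pyridine at nitrogen to its N-oxide by a peracid.

What does the first molecule bring to the reaction? It is a pyridine, a six-membered ring with one nitrogen, N9. N9 has two ring bonds to carbon, no hydrogen and no formal charge. One ring carbon next to N9 bears a phenyl ring, and the other bears a hydrogen. That phenyl ring carries two fluorines, each on a carbon separated from the junction carbon by one ring carbon.

What does the second molecule bring? It is peracetic acid. C1 bears a methyl group, a double bond to O3 and a single bond to O4. O4 is joined to O5, and O5 bears H5, the one hydrogen on oxygen in the molecule.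

What happens around C1? O4-C1 rises to a double bond, and C1-O3 drops to a single bond.

What is new in the products? The pyridine ring now bears an oxygen on nitrogen: N9 carries a formal plus charge and O5, bound to N9 alone, a formal minus charge. The second product is acetic acid, with the former H5 on O3 and O4 as its carbonyl oxygen.

The two barriers are taken from the separated molecules; one level serves throughout, B3LYP-D3(BJ)/def2-SVP, for geometries and harmonic frequencies too; free energies are for ideal gases at 1 atm each, 298.15 K; in this class two molecules meet at the saddle point.

A Gibbs free energy of activation adds to the electronic barrier the changes in zero-point energy, thermal enthalpy and, times minus the temperature, entropy.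

A barrier of 24.8 kcal/mol in free energy stands beside this step's electronic barrier of 12.4 kcal/mol: the correction is +12.4 kcal/mol.

By itself the entropy term is +12.7 kcal/mol: two molecules that moved freely are one unit at the saddle point, and that motion is now vibration.

The class is counted over 58 steps: their median correction is +10.2 kcal/mol, and four in five of them fall between +9.7 kcal/mol and +12.4 kcal/mol; the step told here lies at the upper end of that range.

On a further step of the class add 10.2 kcal/mol to the electronic barrier and keep a margin of 2.2 kcal/mol: that held in at least four of five counted steps.

Applied here the rule yields 22.6 kcal/mol, the calculation 24.8 kcal/mol; that leaves 2.2 kcal/mol, which is inside the margin. On the same geometries the more reliable ωB97M-V/def2-TZVP gives this step an electronic barrier of 24.0 kcal/mol.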